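I begin with the drawn structures. The step reads `[CH2:8]1[C@@]23CC[C@]4(C)O[C@@]5(c6cocc6)C[C@@]4([C@@]2(O5)CCC=C3C(O1)=O)C.c12c(C(=O)[N:6]([O:9])C2=O)cccc1>>[C@@]12(CC[C@]34C(C(O[CH:8]3)=O)=CCC[C@@]43O[C@](O2)(c2ccoc2)C[C@]31C)C.[N:6]1(C(c2c(C1=O)cccc2)=O)[OH:9]`. On the left I see the substrate and the phthalimide oxyl. In the substrate, C8 carries H8 and is bonded to the ring oxygen of the ester group. A furan ring sits elsewhere in the molecule. In the oxyl, O9 is bonded to N6 and carries no hydrogen. On the right, the former H8 is bonded to O9 and C8 has lost it. So C8-H8 breaks and H8-O9 forms. The drawing shows a hydrogen atom transfer to the phthalimide N-oxyl radical.

I take the forecast before any number. The forecaster was shown the drawings, the changing bonds, the method and the questions, and no number. The forecaster reasoned that O9 would act as an electrophilic oxygen radical. The forecaster judged that the ester oxygen would give C8 only slight stabilization. It reasoned that the lone pair of that oxygen would be largely committed to the carbonyl group. It thought the acyl pull would make the carbon-hydrogen bond less hydridic. That should weaken the polar match with the abstractor. The forecaster assumed that the neighbouring quaternary carbon would offer no conjugation. The forecaster thought the weak attraction between the partners would add to the barrier. The forecaster concluded that C8-H8 was a moderately activated bond. From all this it guessed one value for the barrier. The forecaster judged the new oxygen-hydrogen bond to be weaker than the carbon-hydrogen bond it would replace. It expected a somewhat late transition state, with H8 slightly past the midpoint. It guessed one length for C8-H8 and one for H8-O9 at that transition state.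

Now I turn to the calculation. One thing before any energy: the scale is gas-phase electronic energy, from the two partners' complex. OrbMol v2 (a neural network potential) produced both geometries and energies. The potential imitates ωB97M-V with def2-TZVPD. Each electronic energy holds a correction from a small network trained on like steps at the potential's target DFT level.

I take the balance of the step. It carries a 17.8 kcal/mol reaction energy between the path's two minima, with the products together as one complex. Now the height I care about. This step has an activation barrier of 25.8 kcal/mol. The blind guess of 16.0 kcal/mol for the barrier lies 9.8 kcal/mol under the calculated value. The start is one located arrangement of the partners, in one conformer, which need not be the lowest.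

Geometry next. I check the oxyl side. For N6-O9 I read an N6-O9 distance of 1.25 Å at the start of the path, an N6-O9 distance of 1.33 Å in the transition state and an N6-O9 distance of 1.36 Å at the product end. I move to the hydrogen. For C8-H8 I read a C8-H8 distance of 1.09 Å at the start of the path and a C8-H8 distance of 1.34 Å at the transition state. The guess of 1.31 Å for C8-H8 is 0.03 Å shorter than the calculated value. One bond remains. H8-O9 gives an H8-O9 distance of 0.98 Å at the path's end and an H8-O9 distance of 1.19 Å in the transition structure. The guess of 1.19 Å for H8-O9 is exactly the calculated value. Electronic energies hold no zero-point energy, and a hydrogen moves in this step.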